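Student: When `[NH:7]=[N+:3]([NH-:4])c1ccccc1` meets `[CH:2]#[CH:6]` and gives `C1=CNN(c2ccccc2)N1`, which bonds change, and how does the change run along the path?

Tutor: Let us begin with the bonds. Two have to be made, N7-C2 and N4-C6, and none has to be broken outright. N7-N3 drops to a single bond. C2-C6 is a triple bond in the two-carbon partner and a double bond in the product.

Now read the structures slowly. N3 carries the phenyl ring and a formal positive charge. It is joined to N7 by a double bond and to N4 by a single bond, and N4 carries a formal negative charge. Each of N7 and N4 bears one hydrogen. So the three nitrogens make a chain with N7 and N4 at its ends. The other molecule has C2 and C6, one hydrogen each, held by the triple bond. Link N7 to C2 and N4 to C6, and a ring of five atoms closes, running N3, N7, C2, C6, N4. The phenyl ring stays on N3, outside that ring, and the product as drawn has no formal charges left. C2 and C6 keep their hydrogens, and so do N7 and N4.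

That leaves open questions, and I will not answer them from the drawing. How high is the climb? Where on the path does the transition state lie? Do the two new bonds change together, or one after the other? To answer, we follow the path from the reactant end to the product end, and we need two conventions for the numbers. Energies are given in electronic energy at B3LYP-D3(BJ)/def2-SVP in the gas phase, unless something else is named, and a barrier is counted from the complex of the two partners. Also, the bond orders are of Wiberg's kind, in the IAO basis.

The things to watch are the two distances between nitrogen and carbon, with their bond orders beside them. Start on the reactant side of the climb. 25% into the stretch of the path in which the bonds change, the electronic energy at B3LYP-D3(BJ)/def2-SVP in the gas phase stands at 11.2 kcal/mol above the complex of the two partners; N7-C2 is 2.30 Å long (bond order 0.20), N4-C6 is 2.31 Å long (0.20).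

Next look for the top of the climb, the saddle point that separates the reactant side from the product side. The transition state lies at 39% of the stretch of the path in which the bonds change, and judged by how far the bond changes have come, the transition state is early. How high is that saddle point? The calculation finds a barrier in electronic energy above the complex of the two partners at B3LYP-D3(BJ)/def2-SVP in the gas phase that comes to 13.9 kcal/mol. Right beside it belongs a barrier in electronic energy above the complex of the two partners at ωB97M-V/def2-TZVP//B3LYP-D3(BJ)/def2-SVP in the gas phase that comes to 16.7 kcal/mol.

Now set the two new bonds against each other. Look at the saddle point once more and ask which of them has come further. At the transition state, N4-C6 and N7-C2 are about equally far along. Where on the path does each new bond stand midway between its start and its end? N7-C2 is half changed at 51% of the stretch of the path in which the bonds change, and N4-C6 is half changed at 51% of that stretch. And over the whole stretch, do the two run as a pair, or in turn? Along the path N4-C6 and N7-C2 change together, and along the path the bonds change in one stage.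

To finish, walk on to the product end of the stretch and read the same two distances once more. 97% into the stretch of the path in which the bonds change, the electronic energy at B3LYP-D3(BJ)/def2-SVP in the gas phase stands at 41.3 kcal/mol below the complex of the two partners; N7-C2 is 1.53 Å long (bond order 0.99), N4-C6 is 1.53 Å long (0.99).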